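The bonds to be made and broken are read from the two sides of `[cH:11]1[cH:8][n:6][n:10][cH:2][n:1]1.C1CC1[CH:7]=[CH2:5]>>C1CC1[C@H:7]1[C@H:2]2[N:10]=[N:6][C@H:8]([CH:11]=[N:1]2)[CH2:5]1`. The step drawn here, read from left to right, is a Diels-Alder reaction of an azine with an alkene. Two bonds have to be made, C8-C5 and C2-C7. Seven further bonds change their order, and every atom stays joined to the neighbours it had.

The azine is a neutral six-membered ring of three carbon and three nitrogen atoms, read round as C11, C8, N6, N10, C2, N1. N6 and N10 are directly bonded, and N1 stands between C2 and C11. Each ring carbon carries one hydrogen and no other substituent. C2 and C8 lie opposite each other across the ring, and these two ring atoms take up the new bonds. C2 has two nitrogen neighbours, N10 and N1; C8 has one nitrogen neighbour, N6, and one carbon neighbour, C11. The alkene is terminal: C5 is a methylene end with two hydrogens, and C7 carries one hydrogen and a cyclopropyl group, whose three-membered ring appears unchanged on the product side. The orientation as drawn joins the methylene end C5 to C8 and the substituted end C7 to C2.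

Within the azine, N6-N10 rises to a double bond and C11-N1 rises to a double bond, while C8-N6, N10-C2, C11-C8 and C2-N1 each drop to a single bond. In the alkene, C5-C7 drops to a single bond.

The product is a neutral bicycle with C2 and C8 as bridgeheads, linked by three bridges of two atoms each: N10 and N6, N1 and C11, C7 and C5. C2 now bears hydrogen, N10, N1 and C7; C8 bears hydrogen, N6, C11 and C5; C7 bears hydrogen, the cyclopropyl group, C2 and C5. C2, C7 and C8 are drawn as stereocentres.

In this class two molecules meet at the saddle point; level, geometries and harmonic frequencies: B3LYP-D3(BJ)/def2-SVP; ideal gases, 298.15 K, 1 atm each; barriers count from the separated molecules. From electronic to Gibbs free energy a barrier adds three changes: zero-point energy, thermal enthalpy, and entropy times minus the temperature. In electronic energy 16.2 kcal/mol, in free energy 31.0 kcal/mol: this reaction's correction comes to +14.8 kcal/mol. Two molecules become one unit at the saddle point, so free motion turns into vibration: the entropy term alone comes to +14.1 kcal/mol. 223 reactions counted for the class: a median correction of +16.0 kcal/mol, four in five between +15.1 kcal/mol and +17.0 kcal/mol; here it lies under that range. Adding 16.0 kcal/mol to the electronic barrier of each of these reactions gave the one in free energy to within 1.0 kcal/mol in at least four cases in five: the margin to keep. Here: 16.2 kcal/mol plus 16.0 kcal/mol makes 32.2 kcal/mol, against 31.0 kcal/mol computed: 1.2 kcal/mol apart, outside the margin.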